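`CO[B:6](OC)[C:8](C)(C)[C:4](C(F)(F)F)=[O:5]`

You have two bonds to deal with: B6-O5 has to be made and B6-C8 has to be broken, in this reaction: `CO[B:6](OC)[C:8](C)(C)[C:4](C(F)(F)F)=[O:5]>>CO[B:6](OC)[O:5][C:4](C(F)(F)F)=[C:8](C)C`. The step drawn here, read from left to right, is a 1,3-shift of boron from carbon to oxygen in an alpha-boryl ketone. What is the molecule on the left? It is a ketone: C4 carries a double bond to O5, a single bond to C8 and a trifluoromethyl group. What sits on C8? It bears two methyl groups beside C4 and B6, and it carries no hydrogen. And on B6? This boron has three neighbours: C8 and the oxygens of two methoxy groups. Where is O5 as drawn? It lies three bonds away from B6, along the chain through C8 and C4. What happens to the two bonds of that chain which B6 does not touch? C8-C4 rises to a double bond, and C4-O5 drops to a single bond. What is new on the right? O5 now bridges B6 and C4, B6 bears three oxygens, and C4 and C8 are the two carbons of an alkene.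

In this class one molecule passes through the saddle point; its barriers here are measured from the reactant at its lowest located minimum, at B3LYP-D3(BJ)/def2-SVP, gas phase, on that level's own geometries and harmonic frequencies. No vibration is ever at rest; what all of them keep at absolute zero is the zero-point energy, and its change enters the barrier. The electronic barrier of this step, 33.0 kcal/mol, becomes 31.3 kcal/mol with zero-point energy: the correction amounts to -1.7 kcal/mol. The class is counted over 88 steps: their median correction is -1.4 kcal/mol, and four in five of them fall between -2.0 kcal/mol and -0.1 kcal/mol; the step told here lies inside that range. With 1.4 kcal/mol taken off, the electronic barrier met the barrier with zero-point energy within 1.3 kcal/mol in at least four of five counted steps; the same serves for a further step of the class. The rule's answer for this step is 31.6 kcal/mol, the calculated barrier 31.3 kcal/mol; they part by 0.3 kcal/mol: inside the margin.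

How often such an estimate holds was counted on some computed cases of the class; for further cases it may hold less often.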